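`C[C@H:1]1[CH:4]=[C:8](C2CCC2)[CH2:2][S:6]1(=O)=O>>C/[CH:1]=[CH:4]/[C:8](C1CCC1)=[CH2:2].O=[S:6]=O`

`CC(=O)OC[C:8]1=[CH:4][C@H:1](C)[S:6](=O)(=O)[CH2:2]1>>CC(=O)OC[C:8](/[CH:4]=[CH:1]/C)=[CH2:2].O=[S:6]=O`

Read from left to right, both reactions drawn here are of one class: each is a cheletropic loss of sulfur dioxide from a 3-sulfolene to a diene.

The cyclobutyl member and the acetoxymethyl member share the same ring: each reactant is a five-membered ring of four carbons and one sulfur, with two oxygens double-bonded to the sulfur and a methyl group on one ring carbon. By the labels, S6 is bonded to C1, a stereocentre that bears the methyl group and one hydrogen, and to C2, a methylene carbon. C4 links C1 to C8, and the ring double bond is C4-C8. In both members C1-S6 and C2-S6 break, and no bond forms between atoms that were unbonded. C1-C4 rises to a double bond, C8-C2 rises to a double bond, and C4-C8 drops to a single bond. The one group that is changed sits on C8: a cyclobutyl ring in the cyclobutyl member, and an acetoxymethyl group, attached through its methylene carbon, in the acetoxymethyl member. C8 holds no bond to sulfur; it is bonded directly to C2, which loses one. The products are sulfur dioxide, which holds S6, and a diene with its C1-C4 double bond drawn trans, the methyl group on C1, the varied group on C8 and a terminal methylene at C2.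

A barrier means, for both members, the height above the reactant at its lowest located minimum; all barriers here are electronic energies in the gas phase; a gap is called only where it is larger than 1.0 kcal/mol; the energies at both levels rest on the geometries optimised at B3LYP-D3(BJ)/def2-SVP.

At B3LYP-D3(BJ)/def2-SVP the barrier is 19.7 kcal/mol for the cyclobutyl member and 16.2 kcal/mol for the acetoxymethyl member; the acetoxymethyl member's is the lower by 3.5 kcal/mol.

At ωB97M-V/def2-TZVP, the cyclobutyl member has a barrier of 34.5 kcal/mol and the acetoxymethyl member one of 30.7 kcal/mol: the two lie 3.8 kcal/mol apart, and the acetoxymethyl member has the lower barrier.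

Going from B3LYP-D3(BJ)/def2-SVP to ωB97M-V/def2-TZVP, the barrier of the cyclobutyl member moves by +14.8 kcal/mol, that of the acetoxymethyl member by +14.5 kcal/mol; with its sign, as the acetoxymethyl member's barrier less the cyclobutyl member's, the gap reads -3.5 kcal/mol and then -3.8 kcal/mol: a move of 0.3 kcal/mol.

Among 397 counted pairs that 293 reactions of the class form, a barrier's move has a median size of 13.9 kcal/mol, a gap's move one of 0.6 kcal/mol, and eight of ten gaps move by no more than 1.1 kcal/mol; where the gap is called at B3LYP-D3(BJ)/def2-SVP, in 225 pairs, the order holds at ωB97M-V/def2-TZVP in 188, turns in none and is too close to call in 37; the count holds this pair too.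

For a further pair of this class, what the gap is at B3LYP-D3(BJ)/def2-SVP serves as the estimate at ωB97M-V/def2-TZVP, and 1.1 kcal/mol is what eight of ten keep within; a barrier by itself moves by 13.9 kcal/mol in the median, at least twice as far as a gap (0.6 kcal/mol); how true either level is lies outside these numbers.

The gap of this pair moves by 0.3 kcal/mol, which lies within the 1.1 kcal/mol of eight in ten; and the order stands: the lower barrier is the acetoxymethyl member's at B3LYP-D3(BJ)/def2-SVP and at ωB97M-V/def2-TZVP.

How often such an estimate holds was counted on some computed cases of the class; for further cases it may hold less often.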